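The step starts from a four-membered ketone with a nitrogen-nitrogen double bond on the carbon next to its carbonyl, and a lone hydrogen at the far end of that nitrogen pair: `[H]/[N:6]=[N:3]/[CH:4]1CC(C)(C)[C:1]1=O>>CC1(C)C[CH:4]=[N:3][NH:6][C:1]1=O`. Its class: steps of two public data sets, computed anew, in which bonds between the same elements form, break and change their order in the same pattern.

The starting molecule is a cyclobutanone. Its ring holds four carbons: the carbonyl carbon C1, then C4 beside it, then a methylene carbon, then a carbon bearing two methyl groups, which closes back onto C1. C1 has three neighbours: its oxygen, C4 and that dimethyl carbon. C4 carries one hydrogen, the methylene carbon and N3. N3 is double-bonded to N6, and N6 bears nothing beyond a single hydrogen. Read along the chain, N6, N3, C4 and C1 lie in a row, and the two ends of that row are the atoms that become bonded.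

Four bonds change in this one step. N6-C1 forms. C1-C4 breaks, which opens the four-membered ring at the carbon-carbon bond next to the carbonyl. C4-N3 rises to a double bond, and N6-N3 drops to a single bond. At the saddle point the reacting atoms form a ring of four atoms.

The product is a six-membered ring with two nitrogens side by side, both set into the ring between C1 and C4. C1 is now an amide carbonyl carbon, bonded to N6, which keeps its hydrogen. C4 keeps its hydrogen too and is double-bonded to N3. Reactant and product are isomers.

Geometries from B3LYP-D3(BJ)/def2-SVP; on them electronic energies in the gas phase, barriers from the minimum at the reactant end of the path. This step's barrier is 36.2 kcal/mol at B3LYP/def2-SVP and 34.8 kcal/mol at B3LYP-D3(BJ)/def2-SVP: it moves by -1.4 kcal/mol. Its class, 30 steps computed alike, has a median of -0.5 kcal/mol for that change, with eight of ten from -1.1 kcal/mol to +0.3 kcal/mol: this step lies under the lower end of that span. Between B3LYP/def2-SVP and B3LYP-D3(BJ)/def2-SVP the class's median move is small, -0.5 kcal/mol: on a next step of this class computed alike it is the allowance that counts: 0.8 kcal/mol around the barrier at B3LYP/def2-SVP with the median added, as in eight of ten or more of these steps. This step's own sum, 35.7 kcal/mol, misses its barrier at B3LYP-D3(BJ)/def2-SVP by 0.9 kcal/mol: more than the allowance; with nothing added the two barriers lie 1.4 kcal/mol apart; this step is itself among the 30 steps counted.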